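The ring of atoms in which the bonds change has five members, and the drawn reaction names them: `CC[N:5]=[N+:6]=[N-:9].Clc1cccc([C:1]#[N:2])c1>>CC[n:5]1[n:6][n:9][n:2][c:1]1-c1cccc(Cl)c1`. As drawn, from left to right, this step is a 1,3-dipolar cycloaddition of an organic azide to a cyano group.

In the azide, N5 carries the ethyl group, N6 stands in the middle of the chain and N9 is its free end. In the cyano group, C1 is attached to the chlorinated benzene ring and N2 is the terminal atom. Two bonds form, N5-C1 and N9-N2, and these close the ring. The drawn product is a five-membered ring of one carbon and four nitrogens, with the ethyl group on N5 and the chlorinated benzene ring on C1.

How high is the saddle point between these two ends? And what becomes of that height when the kind of energy or the starting point changes? A height needs a convention: energies are given in electronic energy at ωB97M-V/def2-TZVP//B3LYP-D3(BJ)/def2-SVP in the gas phase and a barrier is counted from the separated molecules, unless something else is named. The calculation finds a barrier that comes to 24.3 kcal/mol above the separated molecules, in electronic energy at ωB97M-V/def2-TZVP//B3LYP-D3(BJ)/def2-SVP in the gas phase.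

What does zero-point energy do to this height? The step then has a barrier that comes to 25.0 kcal/mol above the separated molecules, in electronic energy with zero-point energy at ωB97M-V/def2-TZVP//B3LYP-D3(BJ)/def2-SVP in the gas phase. And enthalpy? Here the count stands at a barrier that comes to 24.6 kcal/mol above the separated molecules, in enthalpy at ωB97M-V/def2-TZVP//B3LYP-D3(BJ)/def2-SVP in the gas phase.

The free energy of activation is the difference in Gibbs free energy between the transition state and the starting state of the step. In its harmonic form the step has a barrier that comes to 37.5 kcal/mol above the separated molecules, in free energy (harmonic, 1 atm) at ωB97M-V/def2-TZVP//B3LYP-D3(BJ)/def2-SVP in the gas phase. How does the treatment of the low modes bear on this? The Grimme treatment gives a barrier that comes to 38.6 kcal/mol above the separated molecules, in free energy (low modes after Grimme, 1 atm) at ωB97M-V/def2-TZVP//B3LYP-D3(BJ)/def2-SVP in the gas phase. And the standard state? With that treatment, the change of standard state gives a barrier that comes to 36.7 kcal/mol above the separated molecules, in free energy (low modes after Grimme, 1 M) at ωB97M-V/def2-TZVP//B3LYP-D3(BJ)/def2-SVP in the gas phase. In the harmonic form it gives a barrier that comes to 35.6 kcal/mol above the separated molecules, in free energy (harmonic, 1 M) at ωB97M-V/def2-TZVP//B3LYP-D3(BJ)/def2-SVP in the gas phase.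

From where is the climb counted? Up to here the count starts at the separated molecules. The two partners also form a complex at the reactant end of the path, a minimum of its own. From that complex the step has a barrier that comes to 29.0 kcal/mol above the complex of the two partners, in electronic energy at ωB97M-V/def2-TZVP//B3LYP-D3(BJ)/def2-SVP in the gas phase. With the Grimme treatment of the low modes, the same zero gives a barrier that comes to 30.8 kcal/mol above the complex of the two partners, in free energy (low modes after Grimme, 1 atm) at ωB97M-V/def2-TZVP//B3LYP-D3(BJ)/def2-SVP in the gas phase. How far apart do the two zeros lie? Counted from the complex of the two partners the barrier in electronic energy at B3LYP-D3(BJ)/def2-SVP in the gas phase is 6.8 kcal/mol higher than counted from the separated molecules. The depth of the complex is no sharp number here: in a double-zeta basis close partners borrow each other's basis functions, and that lowers both the complex and the transition state by a few kcal/mol against the separated molecules.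

Where does the step lead? The path ends with a reaction energy that comes to -26.7 kcal/mol between the minima at the two ends of the path, in electronic energy at B3LYP-D3(BJ)/def2-SVP in the gas phase. The same two minima have a reaction energy that comes to -30.1 kcal/mol between the minima at the two ends of the path, in electronic energy at ωB97M-V/def2-TZVP//B3LYP-D3(BJ)/def2-SVP in the gas phase.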